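Let us put both reactions on the board and read them as drawn. The tert-butyl member is `CC(C)(C)[C:4]([CH:3]=[CH2:5])=[CH2:2].O=[N+]([O-])[CH:9]=[CH2:6]>>CC(C)(C)[C:4]1=[CH:3][CH2:5][C@@H:9]([N+](=O)[O-])[CH2:6][CH2:2]1`, and the methyl member is `C[C:4]([CH:3]=[CH2:5])=[CH2:2].O=[N+]([O-])[CH:9]=[CH2:6]>>C[C:4]1=[CH:3][CH2:5][C@H:9]([N+](=O)[O-])[CH2:6][CH2:2]1`. The partner `[CH2:6]=[CH:9][N+](=O)[O-]` is common to both. On the four-carbon chain, C2 and C5 are the ends, C3 and C4 the inner atoms. C5-C9 forms and C2-C6 forms, and a six-membered ring results. The nitro group stands on C9. The group we vary stands on C4. C4 itself takes no new bond, and it is the direct neighbour of C2. What we change, then, sits next to a reacting end and not on one.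

What would one say from the drawings alone? The forecaster reasoned that an alkyl group on C4 would have only a small direct influence on the two new bonds. It thought that both groups would push electron density into the chain, and that the tert-butyl group would do this somewhat more strongly. The forecaster argued that the weightier point would be the shape of the free diene, which it pictured as stretched out in its lowest form. It reasoned that the tert-butyl group would press on the neighbouring vinyl hydrogens there, so that reaching the reactive shape should take less energy. The forecaster therefore expected the tert-butyl member to have the lower barrier, by a margin it judged real.

We need a convention for the energies: barriers are counted from the separated molecules; unless something else is named they are given in electronic energy, in the gas phase, at ωB97M-V/def2-TZVP//B3LYP-D3(BJ)/def2-SVP. On which of the two it is, the blind forecast that the tert-butyl member would have the lower barrier holds: the barrier in electronic energy above the separated molecules at ωB97M-V/def2-TZVP//B3LYP-D3(BJ)/def2-SVP in the gas phase for the tert-butyl member, 13.1 kcal/mol, is lower than that for the methyl member, 15.8 kcal/mol. The blind forecast of 1.3 kcal/mol for the gap by which the tert-butyl member would lie below the other, both barriers taken in electronic energy above the separated molecules at ωB97M-V/def2-TZVP//B3LYP-D3(BJ)/def2-SVP in the gas phase, came out 1.4 kcal/mol too small, which counts as a hit. Set side by side, the barrier in electronic energy above the separated molecules at ωB97M-V/def2-TZVP//B3LYP-D3(BJ)/def2-SVP in the gas phase of the tert-butyl member lies 2.7 kcal/mol below that of the methyl member.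

Now we look at each saddle point, a ring of six reacting atoms, exo in both. A word on definitions: the charges are IAO charges and the bond orders are of Wiberg's kind, in the IAO basis, at B3LYP-D3(BJ)/def2-SVP. We begin with the bond at C2, beside the varied group. In the calculation, C5-C9 at the transition state of the tert-butyl member, 2.46 Å, is longer than C2-C6, 2.09 Å, and at the transition state of the tert-butyl member, C5-C9 is less advanced than C2-C6. Turning to the other member, C5-C9 at the transition state of the methyl member, 2.48 Å, is longer than C2-C6, 2.08 Å, and C2-C6 is further along than C5-C9 at the transition state of the methyl member. Across the pair, the two members are about the same in the C5-C9 distance, the C2-C6 distance, the charge on C5, the charge on C2, the charge on C9 and the charge on C6, all at the transition state. As for the position along the path, the transition state is early in both members.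

Where does the step end? The computed result is that the reaction energy in electronic energy between the separate, relaxed molecules of the two sides at ωB97M-V/def2-TZVP//B3LYP-D3(BJ)/def2-SVP in the gas phase for the methyl member, -51.3 kcal/mol, is higher than that for the tert-butyl member, -53.9 kcal/mol. One more look, at the level of the geometries themselves: the barrier in electronic energy above the separated molecules at B3LYP-D3(BJ)/def2-SVP in the gas phase for the methyl member, 8.4 kcal/mol, is higher than that for the tert-butyl member, 4.9 kcal/mol.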